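What happens when `C[C:3](C)=[N+:9]=[N-:2].O=[N+]([O-])c1ccc(C[C:5]#[CH:4])cc1>>C[C:3]1(C)[N:9]=[N:2][C:5](Cc2ccc([N+](=O)[O-])cc2)=[CH:4]1` runs, how high is its barrier, and what does its transition state look like?

Let us start with someone who sees only the structures. The forecaster thought that C3 would be the nucleophilic end of the dipole. Before following that reasoning further, we should read the drawing with care.

As drawn, from left to right, this step is a 1,3-dipolar cycloaddition of a diazo compound to an alkyne.

To name the molecules, partner A is `C[C:3](C)=[N+:9]=[N-:2]`, which bears N2, C3 and N9, and partner B is `[CH:4]#[C:5]Cc1ccc([N+](=O)[O-])cc1`, which bears C4 and C5. In partner A, C3 carries two methyl groups and is doubly bonded to N9, which is doubly bonded in turn to N2; N9 bears a formal positive charge and N2 a formal negative charge. In partner B, C4 and C5 share a triple bond, C4 carries a hydrogen, and a methylene group links C5 to a ring with a nitro group. The new bonds are C3-C4 and N2-C5, and they close a ring of five atoms in the product. C3-N9 drops to a single bond, and C4-C5 drops from a triple to a double bond.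

Back to the forecaster, who had no numbers at hand. The forecaster judged that the ring was not conjugated with the triple bond. It concluded that the alkyne was only weakly activated. The two methyl groups should make partner A a better nucleophile. The forecaster reasoned that these features, along with the cost of bringing two molecules together, would fix the barrier. The forecaster guessed one figure for that barrier and one length for each forming bond. C3-C4 was expected to be noticeably shorter than N2-C5. The forecaster expected the two new bonds to make the step strongly exergonic, and it concluded that the transition state would be early.

Now we can turn to the calculation. For the energies, the setting, unless another is named: free energy (low modes after Grimme, 1 M), ωB97M-V/def2-TZVP//B3LYP-D3(BJ)/def2-SVP, the gas phase, with a barrier measured from the separated molecules.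

How high is the climb? Level after level on the same structures (the saddle point and the minima on both sides, from B3LYP-D3(BJ)/def2-SVP), the barrier in free energy (low modes after Grimme, 1 M) above the separated molecules in the gas phase reads 21.1 kcal/mol at B3LYP-D3(BJ)/def2-SVP, 27.3 kcal/mol at B3LYP/6-31G(d), 23.7 kcal/mol at M06-2X/6-311+G(d,p), 23.3 kcal/mol at M06-2X/6-31G(d) and 24.1 kcal/mol at ωB97M-V/def2-TZVP.

The blind forecast of 22.0 kcal/mol for the barrier in free energy (low modes after Grimme, 1 M) above the separated molecules at ωB97M-V/def2-TZVP//B3LYP-D3(BJ)/def2-SVP in the gas phase turned out 2.1 kcal/mol too low.

Across the whole step, the calculation gives a reaction energy of -43.4 kcal/mol between the separate, relaxed molecules of the two sides, in free energy (low modes after Grimme, 1 M) at ωB97M-V/def2-TZVP//B3LYP-D3(BJ)/def2-SVP in the gas phase.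

Next, look at the saddle point itself. It has a single imaginary frequency of 447i cm-1, and the path runs in one stage. The reacting atoms there form a ring of five atoms.

The optimised structure has a C3-C4 distance of 2.24 Å at the transition state.

The forecast of 2.20 Å for C3-C4 turned out 0.04 Å too short, which counts as a hit.

Turning to the other new bond, the same structure has an N2-C5 distance of 2.39 Å.

The forecast of 2.55 Å for N2-C5 turned out 0.16 Å too long.

How far have these bonds come? Here, the bond orders are of Wiberg's kind, in the IAO basis and the charges are IAO charges, at B3LYP-D3(BJ)/def2-SVP. The saddle point carries a C3-C4 bond order of 0.28 at the transition state and an N2-C5 bond order of 0.22. Among the bonds already present, it has a C3-N9 bond order of 1.29, a C4-C5 bond order of 2.58 and an N9-N2 bond order of 2.27. Charge passes between the molecules as well: partner A has given up 0.12 e of charge at the transition state, and partner B has taken up 0.12 e of charge at the transition state.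

Measured against the whole path, C3-C4 stands at 28% of its change in bond order at the transition state, and N2-C5 stands at 21% of its change in bond order. The two forming bonds have made 24% of their change in bond order on average.

As for the position of the saddle point along the path, the blind forecast that the transition state would be early holds: the saddle point is early.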